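Look first at what sits on the reacting atoms of the two molecules. In `[CH:3]#[N+:4][NH-:5]` you have a chain of three heavy atoms. C3 at one end carries a hydrogen and a triple bond to N4, N4 in the middle carries the formal plus charge, and N5 at the other end carries a hydrogen and the formal minus charge. In `c1ccc([C:6]#[CH:9])nc1` the two ends of the triple bond differ. C6 carries the pyridine ring, joined through the ring carbon next to the ring nitrogen, and C9 carries a hydrogen.

What can happen when these two meet? The ends of the chain, C3 and N5, each take one end of the triple bond, and a five-membered ring closes. The alkyne has two different ends, and that gives two ways to do it. On the substituted carbon at nitrogen path, C3-C9 forms and N5-C6 forms, and the pyridine ring ends up on the ring carbon next to the nitrogen that bears hydrogen: `[CH:3]#[N+:4][NH-:5].c1ccc([C:6]#[CH:9])nc1>>c1ccc(-[c:6]2[nH:5][n:4][cH:3][cH:9]2)nc1`. On the substituted carbon at carbon path, C3-C6 forms and N5-C9 forms, and the pyridine ring ends up on the ring carbon that touches neither nitrogen: `[CH:3]#[N+:4][NH-:5].c1ccc([C:6]#[CH:9])nc1>>c1ccc(-[c:6]2[cH:3][n:4][nH:5][cH:9]2)nc1`.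

Which pairing should come cheaper? Ask what the structures alone would suggest. The forecaster reasoned that C3 would be the nucleophilic end of the dipole, with the highest occupied orbital concentrated there. The forecaster thought that N5 would be the less reactive end. The pyridine ring on C6 should act as an electron-withdrawing group. That should put the larger lobe of the alkyne's unoccupied orbital on C9, the site a nucleophile would attack. The forecaster argued that pairing C3 with C9 would give the better overlap. The other pairing would send C3 to the less electrophilic C6 and leave N5 to bond with C9. The forecaster judged that this second pairing would be mismatched. The forecaster expected that the substituted carbon at nitrogen path would have the lower barrier.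

Unless something else is named, an energy here is an electronic energy at ωB97M-V/def2-TZVP on geometries from B3LYP-D3(BJ)/def2-SVP in the gas phase, and a barrier is counted from the separated molecules. The barriers themselves: the blind forecast that the substituted carbon at nitrogen path would have the lower barrier does not hold: the barrier in electronic energy above the separated molecules at ωB97M-V/def2-TZVP//B3LYP-D3(BJ)/def2-SVP in the gas phase on the substituted carbon at carbon path, 6.9 kcal/mol, and that on the substituted carbon at nitrogen path, 7.1 kcal/mol, are about the same.

What do the two saddle points look like? At each one the reacting atoms form a ring of five atoms. Bond orders are Wiberg bond orders in the IAO basis, at B3LYP-D3(BJ)/def2-SVP. Begin with the pairing of C3 with C9 and of N5 with C6. The calculation finds 2.35 Å for C3-C9 and 2.36 Å for N5-C6 at the transition state of the substituted carbon at nitrogen path. C3-C9 and N5-C6 are about equally far along at the transition state of the substituted carbon at nitrogen path. Then swap the partners: C3 now meets C6 and N5 now meets C9. Here the optimised structure has 2.31 Å for C3-C6 and 2.47 Å for N5-C9 at the transition state of the substituted carbon at carbon path. C3-C6 and N5-C9 are about equally far along at the transition state of the substituted carbon at carbon path.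

Where on the way to the products do these saddle points lie? The transition state is early in both paths. And how do the two paths compare in the change of their bonds? The two paths are about the same in the mean share of their change in bond order that the two forming bonds have made and the synchronicity, all at the transition state.

Now put the energies on one scale. How far apart are the two barriers? The barrier in electronic energy above the separated molecules at ωB97M-V/def2-TZVP//B3LYP-D3(BJ)/def2-SVP in the gas phase of the substituted carbon at nitrogen path and that of the substituted carbon at carbon path lie 0.2 kcal/mol apart, which counts as about the same. The substituted carbon at carbon path and the substituted carbon at nitrogen path lie too close to name a winner.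

Where does each path end up? The reaction energy in electronic energy between the separate, relaxed molecules of the two sides at ωB97M-V/def2-TZVP//B3LYP-D3(BJ)/def2-SVP in the gas phase on the substituted carbon at nitrogen path, -117.2 kcal/mol, is lower than that on the substituted carbon at carbon path, -114.8 kcal/mol.

Finally, take the two barriers once more, on a second footing. The barrier in electronic energy above the separated molecules at B3LYP-D3(BJ)/def2-SVP in the gas phase on the substituted carbon at carbon path, 3.9 kcal/mol, and that on the substituted carbon at nitrogen path, 3.4 kcal/mol, are about the same.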